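How high is the barrier for this step, you ask? Before any energy, let us read the drawing, which shows a benzoyl ketone on a dithiane ring meeting a ruthenium hydride: `CC(=O)[C@]1([C:3](c2ccccc2)=[O:1])SC[C@@H](N(C)C)CS1.[RuH:6]<-1<-2<-3<-4<-56(<-[cH]7[cH]1[cH]2[cH]5[cH]4[cH]73)<-[NH:4](CC[O]6)C>>CC(=O)[C@]1([C@@H:3](c2ccccc2)[OH:1])SC[C@@H](N(C)C)CS1.[Ru:6]<-1<-2<-3<-4<-56([N:4](C)CC[O]6)<-[cH]6[cH]1[cH]2[cH]3[cH]5[cH]46`

The step is the reduction of a carbonyl group by a ruthenium hydride and the amine bound beside it. The ketone partner is built on a six-membered ring with sulfur atoms, and the ring carbon between those sulfur atoms holds an acetyl group and a benzoyl group. A dimethylamino group sits on the far part of the same ring. C3-O1 is the carbonyl of the benzoyl group, with a phenyl group on C3, while the acetyl group carries no label. Behind both geometries and energies stands OrbMol v2, which is a neural network potential.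

What holds the metal? At the start Ru6 holds benzene and an amino alkoxide. N4 reaches the alkoxide oxygen through an ethylene link, and together with Ru6 they close a five-membered ring. Ru6 carries H6, and N4 carries H4 and a methyl group.

Which carbonyl takes H6, and where does H4 go? In the drawing C3-H6 and O1-H4 form while Ru6-H6 and N4-H4 break. In the product, C3 holds the former H6, the phenyl group, the hydroxyl group O1-H4 and the ring carbon.

Do the partners stay together through the step? The two drawn molecules lie together as a single complex at the start and at the end. Does H6 travel alone, or does H4 go with it? The path runs through to the alcohol, and it is less sure that no ion pair, with the hydride alone moved, lies on the way behind a saddle point of its own.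

What can we say of the shape at the three points? No bond lengths are given for the start and the end, as too few were checked. For the saddle point, take H6 first: at the transition state Ru6-H6 measures 1.76 Å, and C3-H6 is 1.39 Å at the saddle. Then take H4: N4-H4 is 1.03 Å at the saddle, and at the transition state O1-H4 reads 1.89 Å. What has become of the carbonyl, and of the link from the metal to the amine? O1-C3 is 1.26 Å in the transition state, and at the transition state Ru6-N4 is 2.13 Å. How straight are the paths of the hydrogens? The angle Ru6-H6-C3 measures 150° at the saddle, and the angle N4-H4-O1 measures 149° at the saddle.

OrbMol v2 aims to copy ωB97M-V/def2-TZVPD, and a small network taught at that level on similar steps corrected its electronic energies. Now we can return to your question. Counting starts at the starting minimum, with gas-phase electronic energy. The answer is a climb of 11.8 kcal/mol to the saddle point. The start is one located arrangement of the partners, in one conformer, which need not be the lowest. The second minimum sits 3.1 kcal/mol below the first, and the alcohol complex faces a return barrier of 14.9 kcal/mol. The electronic energies include no zero-point energy, while a hydrogen moves in this step. The other steps of the cycle were not calculated.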